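`CC(=O)[N-:7][N+:4](C)=[CH2:1].CO[CH:5]=[CH2:3]`

The drawing of the step puts an acetyl group on N7, a methyl group on N4 and a methoxy group on C5: `CC(=O)[N-:7][N+:4](C)=[CH2:1].CO[CH:5]=[CH2:3]>>CO[C@@H:5]1[CH2:1][N:4](C)[N:7](C(C)=O)[CH2:3]1`. As drawn, from left to right, this step is a 1,3-dipolar cycloaddition of an azomethine imine to an alkene. The left-hand reactant, `[CH2:1]=[N+:4](C)[N-:7]C(C)=O`, presents a chain of three atoms, C1, N4 and N7. C1 is a methylene end, double-bonded to N4. N4 carries the formal positive charge, and N7, attached to the carbonyl carbon of the acetyl group, carries the formal negative charge. The right-hand reactant, `[CH2:3]=[CH:5]OC`, is methyl vinyl ether, a neutral molecule whose carbon-carbon double bond joins C5 to the methylene end C3. Two bonds form. C1-C5 is new and joins the methylene end of the azomethine imine to the alkene carbon that bears the methoxy group. N7-C3 is new and joins the acetyl-bearing nitrogen to the methylene end of the alkene. C1-N4 drops to a single bond, and C5-C3 drops to a single bond. No pair of bonded atoms comes apart completely. The product, `CO[C@@H:5]1[CH2:1][N:4](C)[N:7](C(C)=O)[CH2:3]1`, is one neutral molecule built on a saturated five-membered ring with two adjacent nitrogen atoms, and neither formal charge remains. C5 is a stereocentre in the product, drawn with one configuration. The geometries, the harmonic frequencies and the energies all come from one level, B3LYP-D3(BJ)/def2-SVP in the gas phase; in this class two molecules become one; the two reaction energies told here are taken between the separate, relaxed molecules of the two sides, as the product side's energy less the reactant side's; 298.15 K, every species an ideal gas at 1 atm. A correction of +17.1 kcal/mol leads from this step's reaction energy of -42.1 kcal/mol in electronic energy to -25.0 kcal/mol in free energy. Two molecules end as one, so free motion has turned into vibration: the entropy term alone comes to +13.8 kcal/mol; beside the entropy term stands +3.3 kcal/mol of zero-point energy and thermal enthalpy. Taking every class together, over 22,021 computed steps in which two molecules become one, none larger than 28 non-hydrogen atoms, +18.1 kcal/mol is the median correction, and from +16.1 kcal/mol to +19.7 kcal/mol lie four in five; without a class to go by, the estimate is the electronic reaction energy plus 18.1 kcal/mol, give or take 2.0 kcal/mol. That margin comes from the classes counted, most of them cycloadditions, and does not hold for every class: many steps that join two molecules add only about 15 kcal/mol. For the 238 steps counted in this class alone the correction has a median of +18.7 kcal/mol and spans +17.7 kcal/mol to +19.7 kcal/mol in four cases of five; this step's own correction lies under that range. The class's rule gives a further step's reaction energy in free energy as its electronic reaction energy plus 18.7 kcal/mol, give or take 1.0 kcal/mol, that range's farthest reach from its median; it is the correction's spread that the margin measures: how accurate the reaction energy is at this level is another matter. For this step the coarser estimate is -24.0 kcal/mol, the computed value -25.0 kcal/mol: 1.0 kcal/mol away, inside the coarser rule's margin of 2.0 kcal/mol. With the class's median instead, -42.1 kcal/mol plus 18.7 kcal/mol makes -23.4 kcal/mol, 1.6 kcal/mol away from the computed -25.0 kcal/mol, outside the class's margin of 1.0 kcal/mol; on this step the rule by the count of molecules is the closer of the two.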